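Question: for the rearrangement `[H]/N=[CH:2]\[C@H:1](O)[C:8](N)=[O:7]>>[H]/N=[CH:2]\[O:7]/[C:8](N)=[CH:1]\O`, how high is the barrier at each of the levels applied to the same set of optimised structures, and by how much does each of them differ from the level of the geometry?

At the saddle point the reacting atoms C1, C2, O7 and C8 form a ring of four atoms, and all the bond changes lie in it. In the reactant `[H]/N=[CH:2]\[C@H:1](O)[C:8](N)=[O:7]`, C1 carries a hydroxyl group and is bonded both to the imine carbon C2 and to the amide carbon C8, whose carbonyl oxygen is O7. In the product `[H]/N=[CH:2]\[O:7]/[C:8](N)=[CH:1]\O`, the imine carbon sits on O7. Reading one drawing against the other gives the bookkeeping. C2-O7 forms. C1-C2 breaks. C1-C8 rises to a double bond. C8-O7 drops to a single bond. The amino group stays on C8 and the hydroxyl group stays on C1.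

The saddle point and the two minima that flank it were optimised once, and each further level is a single point on those structures. The convention for every energy below is this: the level is B3LYP-D3(BJ)/def2-SVP in the gas phase and the energies are given in electronic energy, unless something else is named; a barrier is counted from the minimum at the reactant end of the path.

How high is the climb from the reactant minimum to the four-membered saddle point? With all three levels side by side, the barrier in electronic energy above the minimum at the reactant end of the path in the gas phase, always with the saddle point and the minima on both sides as optimised at B3LYP-D3(BJ)/def2-SVP, comes to 76.6 kcal/mol at B3LYP-D3(BJ)/def2-SVP, 76.5 kcal/mol at B3LYP/def2-SVP and 79.3 kcal/mol at ωB97M-V/def2-TZVP.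

What does the step cost or return between its two end points? At the level of the geometry the calculation finds a 27.0 kcal/mol reaction energy in electronic energy between the minima at the two ends of the path at B3LYP-D3(BJ)/def2-SVP in the gas phase. Leaving out the dispersion term yields a 26.9 kcal/mol reaction energy in electronic energy between the minima at the two ends of the path at B3LYP/def2-SVP//B3LYP-D3(BJ)/def2-SVP in the gas phase. The third level has a 27.3 kcal/mol reaction energy in electronic energy between the minima at the two ends of the path at ωB97M-V/def2-TZVP//B3LYP-D3(BJ)/def2-SVP in the gas phase.

What remains is the size of each shift in the barrier against the level of the geometry. For the dispersion term, at B3LYP-D3(BJ)/def2-SVP, in electronic energy, the D3(BJ) dispersion term moves the barrier, counted from the minimum at the reactant end of the path, by 0.1 kcal/mol, which counts as about the same. For the third level, set against B3LYP-D3(BJ)/def2-SVP, ωB97M-V/def2-TZVP//B3LYP-D3(BJ)/def2-SVP raises the barrier, counted from the minimum at the reactant end of the path, by 2.7 kcal/mol, both in electronic energy in the gas phase.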